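A benzene ring carries two groups in a meta relation: a cyclobutyl group and an isocyano group. The reaction as drawn is `c1cc(C2CCC2)c[c:3]([N+:9]#[C-:5])c1>>c1cc(C2CCC2)c[c:3]([C:5]#[N:9])c1`. On the left, C3 is the ring carbon that bears the isocyano group through N9, and C5 is the outer atom of that group. The two ring positions next to C3 each carry a hydrogen, and the cyclobutyl group stands meta to C3. N9 bears a formal positive charge, C5 bears a formal negative charge, and a triple bond joins the two atoms. On the right, the ring holds C5, N9 is the outer atom, and neither atom bears a formal charge; a triple bond joins them here as well. Both sides hold the same atoms, so the step is an isomerisation in which an isocyanide becomes a nitrile. One molecule enters and one leaves, and the equation shows no second partner. Setting the two sides against each other, exactly two bonds change. C3-C5 forms. C3-N9 breaks. The triple bond between C5 and N9 is drawn on both sides, so this two-atom unit stays whole in the drawing and changes only the end by which it is attached to the ring. The cyclobutyl ring has four carbons and the benzene ring six, and neither ring opens or closes in this step. The cyclobutyl group therefore stands apart from the bonds that change. A single saddle point connects the two structures, and the energy needed to reach it is the quantity to examine.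

Each number in a solvent rests on single points at the gas-phase geometries, in electronic energy at B3LYP-D3(BJ)/def2-SVP, and is set against the gas phase; the barrier is counted from the minimum at the reactant end of the path; up to 0.5 kcal/mol counts as about the same. For this rearrangement the calculation gives a barrier of 42.1 kcal/mol in the gas phase. The conductor-like model raises the barrier by 0.2 kcal/mol in acetonitrile and raises it by 0.1 kcal/mol in toluene: both count as about the same as in the gas phase. SMD lowers the barrier by 0.6 kcal/mol in acetonitrile and lowers it by 0.3 kcal/mol in toluene: the second counts as about the same as in the gas phase. For acetonitrile SMD leaves the barrier 0.8 kcal/mol below the conductor-like model's, the larger of the two gaps between the models. Charges are IAO charges. The labelled atoms are C3, the ring carbon bearing the substituent, and N9 and C5, the nitrogen and the carbon of the isocyano group as drawn; at them C3-C5 forms and C3-N9 breaks. Signs aside, the labelled atoms bear about as much charge at the transition state as at the reactant end of the path. Of every 100 steps computed alike whose labelled atoms bear about as much charge, signs aside, at the transition state, acetonitrile in the conductor-like model lowers the barrier in 51, leaves it about the same in 33 and raises it in 16: this step is one of the 33 with about the same barrier; in SMD acetonitrile lowers this step's barrier.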